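The bonds to be made and broken can be read off `C[C:9](=[O:3])[CH:4]=[C:2]=[O:7].C1CC[C:5](=[O:10])C1>>C[C:9]1=[CH:4][C:2](=[O:7])[O:10][C:5]2(CCCC2)[O:3]1`: O3-C5 and C2-O10 are made, and none is broken outright. The step drawn here, read from left to right, is a [4+2] cycloaddition of an alpha-oxoketene with a carbonyl compound to a 1,3-dioxin-4-one. The left side holds two molecules. The alpha-oxoketene offers a chain of four reacting atoms: the ketone oxygen O3, the ketone carbon C9, then C4, then the ketene carbon C2. A methyl group sits on C9, and C4 bears one hydrogen. O7 is the oxygen of the ketene unit on C2. The partner is cyclopentanone, a ketone in a five-membered carbon ring. Its carbonyl carbon C5 and carbonyl oxygen O10 are the two reacting atoms it offers. The right side is one molecule, built from a six-membered ring with two oxygen atoms in it and a five-membered carbon ring that shares one carbon with it. That shared carbon is C5, now a ketal carbon bearing O3 and O10. C5-O10 drops to a single bond, and so do O3-C9 and C4-C2, while C9-C4 rises to a double bond. C2 is now the carbonyl carbon of a ring ester, with O7 as its carbonyl oxygen and O10 as its ring oxygen. C9 is now an alkene carbon, and it still carries the methyl group. Throughout this class two molecules become one; each reaction energy is the difference between the separate, relaxed molecules of the two sides: what the product side has, less what the reactant side has; the level is B3LYP-D3(BJ)/def2-SVP in the gas phase, for geometries and harmonic frequencies too. A correction of +5.1 kcal/mol leads from this step's reaction energy of -29.8 kcal/mol in electronic energy to -24.7 kcal/mol with zero-point energy. Zero-point energy is what vibrations hold even at absolute zero; two molecules end as one, so free motion has turned into further vibrations, and the product side holds more zero-point energy. Whatever the class, over 22,029 computed steps in which two molecules become one, the largest with 28 non-hydrogen atoms, the corrections have their median at +4.5 kcal/mol; +3.4 kcal/mol to +5.6 kcal/mol holds four in five; for a similar step of a class not counted here: add 4.5 kcal/mol to its electronic reaction energy; margin 1.1 kcal/mol. That count is mostly of cycloadditions, though, and a whole class of any kind can lie outside its margin. Within the class, over 473 counted steps, the correction has its median at +5.1 kcal/mol; +4.4 kcal/mol to +6.4 kcal/mol holds four of five; this step's own correction lies inside that range. The class's rule gives a further step's reaction energy with zero-point energy as its electronic reaction energy plus 5.1 kcal/mol, give or take 1.3 kcal/mol, that range's farthest reach from its median; what the margin covers is the correction's spread, not the error of a reaction energy. For this step the count of molecules alone leads to -25.3 kcal/mol, the calculation to -24.7 kcal/mol: a gap of 0.6 kcal/mol, inside the count's margin of 1.1 kcal/mol. With the class's median, -29.8 kcal/mol plus 5.1 kcal/mol, the estimate for this step, -24.7 kcal/mol, meets the computed value to the tenth; here the class's rule comes nearer.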